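On seeing the structures, the forecaster thought of a methyl shift tied to a proton transfer. It reasoned that the oxygen would push the methyl group out as a carbanion-like fragment, and that the imine carbon would capture it while its nitrogen takes up the proton.

What do the drawings themselves say? The reactant is `[H]/[N:1]=[C:9](\C)C(C)(C)[C:3](C)([OH:5])[CH3:2]` and the product is `CC(C)([C:9](C)([NH2:1])[CH3:2])[C:3](C)=[O:5]`. Between the two pictures C3-C2 breaks and C2-C9 forms, so the methyl carbon changes its partner. O5-H5 breaks and N1-H5 forms, so the hydroxyl hydrogen changes its partner as well. C3-O5 rises to a double bond, and C9-N1 drops to a single bond. The reacting atoms form a ring of six atoms at the transition state.

What did the forecaster make of the cost? The forecaster judged the methyl migration to be the hard part. It reasoned that a saturated carbon bridging two carbons would have poor overlap. The proton transfer, it thought, would polarise both ends and lower the cost, but it expected that this could not make the carbon shift cheap. A high barrier was what it expected.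

Where should the proton be? The forecaster pictured it roughly between oxygen and nitrogen, and it expected it to sit slightly closer to the oxygen. It argued that oxygen would be the stronger base while the carbon bonding is still developing. The carbon shift, it thought, would be made and broken to a like degree in the same structure. It assumed that the heat of reaction would be small, and it concluded that the transition state should be central.

What has to be known to test this? To begin with, the distances in the one picture at the saddle point. The calculation gives C2-C9 at 2.42 Å and N1-H5 at 1.04 Å and C3-C2 at 2.14 Å and O5-H5 at 1.76 Å at the transition state.

Distances alone do not say what share of its change each bond has made, and for that a definition is needed: the bond orders are of Wiberg's kind, in the IAO basis and the charges are IAO charges, at B3LYP-D3(BJ)/def2-SVP on the data set's geometries. For the hydrogen and its two partners: O5-H5 stands at 89% of its change in bond order at the transition state, and N1-H5 stands at 85% of its change in bond order. For the methyl carbon and its two partners: C3-C2 stands at 56% of its change in bond order, and C2-C9 stands at 26% of its change in bond order. The breaking thus runs ahead of the making, whereas the forecaster had expected a like degree of each. How do the two transfers compare? At the transition state, N1-H5 is further along than C3-C2, and at the transition state, C2-C9 is less advanced than C3-C2. For the four bonds as a whole, on average the four forming and breaking bonds stand at 64% of their change in bond order at the transition state. The two bonds that change in order only are, by the calculation, C3-O5 with a bond order of 1.50 and C9-N1 with a bond order of 1.44. Does the methyl carbon carry charge there? The calculation puts -0.58 e on C2, beside -0.56 e on O5.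

Now the energies, and before them the convention: unless something else is named, an energy here is an electronic energy at B3LYP-D3/TZVP in the gas phase, and a barrier is counted from the reactant as the data set optimised it on its own. The RGD1 data set reports no path followed from this saddle point at a DFT level; it assigned the saddle point to this reaction with a trained classifier; the energies, at B3LYP-D3/TZVP, are the set's own, and the bond orders and charges are ours, at B3LYP-D3(BJ)/def2-SVP on the set's geometries. How high is the climb? The calculation gives a barrier in electronic energy at B3LYP-D3/TZVP in the gas phase (above the reactant as the data set optimised it on its own) that comes to 51.2 kcal/mol. How do the two sides stand to each other? The calculation gives a reaction energy in electronic energy at B3LYP-D3/TZVP in the gas phase (between the molecules of the two sides, each as the data set optimised it on its own) that comes to -7.3 kcal/mol. For the way back it gives a 58.4 kcal/mol reverse barrier in electronic energy at B3LYP-D3/TZVP in the gas phase (above the product as the data set optimised it on its own).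

That leaves the verdicts, item by item. On the barrier: the blind forecast of 38.0 kcal/mol for the barrier in electronic energy at B3LYP-D3/TZVP in the gas phase (above the reactant as the data set optimised it on its own) was 13.2 kcal/mol too low. On the new bond to nitrogen: the blind forecast of 1.28 Å for N1-H5 at the transition state was 0.24 Å too long. On the old bond to oxygen: the forecast of 1.18 Å for O5-H5 was 0.58 Å too short. On the position of the saddle point: the blind forecast that the transition state would be central does not hold: the saddle point is late.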